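`C/[N:2]=[CH:4]/[CH:1]=[C:9](/c1cccc([N+](=O)[O-])c1)[O:3][C:7](C)=O`

The starting material is an enol ester: O3 carries an acetyl group through C7, and O3 sits on C9, which also bears a nitro-substituted aryl ring. C9 is double-bonded to C1. At the other end of the chain, C4 is double-bonded to N2, an imine nitrogen that bears a methyl group. The reaction as drawn is `C/[N:2]=[CH:4]/[CH:1]=[C:9](/c1cccc([N+](=O)[O-])c1)[O:3][C:7](C)=O>>C[N:2](/[CH:4]=[CH:1]\[C:9](c1cccc([N+](=O)[O-])c1)=[O:3])[C:7](C)=O`. The step drawn here, read from left to right, is a 1,5-shift of an acyl group from oxygen to nitrogen. N2-C7 forms and O3-C7 breaks. C4-C1 rises to a double bond and C9-O3 rises to a double bond, while N2-C4 drops to a single bond and C1-C9 drops to a single bond.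

The forecaster reasoned that the nitro-substituted ring should make the departing oxygen a better leaving group. It judged the imine nitrogen a reasonably good nucleophile toward an ester carbonyl. A tetrahedral-like carbon at the transition state should cost some conjugation. The barrier would then depend on these opposing effects. The forecaster expected the product to be clearly favoured. An amide replacing an ester should help, and a conjugated aryl ketone replacing an enol ester should help as well. The loss of the carbon-nitrogen double bond and the vinyl ester was thought to weigh against these gains.

The level is ωB97M-V/def2-TZVP//B3LYP-D3(BJ)/def2-SVP in the gas phase and the energies are given in electronic energy, unless something else is named; a barrier is counted from the reactant at its lowest located minimum. For this step the calculation finds a barrier in electronic energy above the reactant at its lowest located minimum at ωB97M-V/def2-TZVP//B3LYP-D3(BJ)/def2-SVP in the gas phase that comes to 10.6 kcal/mol. The blind forecast of 22.0 kcal/mol for the barrier in electronic energy above the reactant at its lowest located minimum at ωB97M-V/def2-TZVP//B3LYP-D3(BJ)/def2-SVP in the gas phase came out 11.4 kcal/mol too high.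

The same saddle point can be quoted in other kinds of energy. Zero-point energy enters next, with a barrier in electronic energy with zero-point energy above the reactant at its lowest located minimum at ωB97M-V/def2-TZVP//B3LYP-D3(BJ)/def2-SVP in the gas phase that comes to 10.8 kcal/mol. Enthalpy comes with a barrier in enthalpy above the reactant at its lowest located minimum at ωB97M-V/def2-TZVP//B3LYP-D3(BJ)/def2-SVP in the gas phase that comes to 9.9 kcal/mol. The harmonic treatment brings a barrier in free energy (harmonic, 1 atm) above the reactant at its lowest located minimum at ωB97M-V/def2-TZVP//B3LYP-D3(BJ)/def2-SVP in the gas phase that comes to 12.9 kcal/mol. The treatment of low modes after Grimme gives each vibration an entropy between that of a harmonic oscillator and that of a free rotor, the softer vibrations standing closer to the rotor, while zero-point energy and enthalpy stay harmonic. This treatment yields a barrier in free energy (low modes after Grimme, 1 atm) above the reactant at its lowest located minimum at ωB97M-V/def2-TZVP//B3LYP-D3(BJ)/def2-SVP in the gas phase that comes to 12.1 kcal/mol. The other standard state appears in a barrier in free energy (harmonic, 1 M) above the reactant at its lowest located minimum at ωB97M-V/def2-TZVP//B3LYP-D3(BJ)/def2-SVP in the gas phase that comes to 12.9 kcal/mol. With the low modes treated after Grimme, it appears in a barrier in free energy (low modes after Grimme, 1 M) above the reactant at its lowest located minimum at ωB97M-V/def2-TZVP//B3LYP-D3(BJ)/def2-SVP in the gas phase that comes to 12.1 kcal/mol.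

The count can also begin elsewhere, since the path has a minimum of its own at the reactant end. From that starting point the calculation arrives at a barrier in electronic energy above the minimum at the reactant end of the path at ωB97M-V/def2-TZVP//B3LYP-D3(BJ)/def2-SVP in the gas phase that comes to 8.7 kcal/mol.

The step leads to the product. The step has a reaction energy in electronic energy between the separate, relaxed molecules of the two sides at ωB97M-V/def2-TZVP//B3LYP-D3(BJ)/def2-SVP in the gas phase that comes to -9.7 kcal/mol. The blind forecast of -15.0 kcal/mol for the reaction energy in electronic energy between the separate, relaxed molecules of the two sides at ωB97M-V/def2-TZVP//B3LYP-D3(BJ)/def2-SVP in the gas phase came out 5.3 kcal/mol too low. The path has a reaction energy in electronic energy between the minima at the two ends of the path at ωB97M-V/def2-TZVP//B3LYP-D3(BJ)/def2-SVP in the gas phase that comes to -6.7 kcal/mol. The path also has a reaction energy in electronic energy between the minima at the two ends of the path at B3LYP-D3(BJ)/def2-SVP in the gas phase that comes to -7.0 kcal/mol.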